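`FC(F)(F)[C:5]#[N+:9][O-:8].COC(=O)[C:3](Br)=[CH2:2]`

At the saddle point of this step the reacting atoms form a ring of five, C5, N9, O8, C3 and C2, and the reaction as drawn is `FC(F)(F)[C:5]#[N+:9][O-:8].COC(=O)[C:3](Br)=[CH2:2]>>COC(=O)[C@:3]1(Br)[O:8][N:9]=[C:5](C(F)(F)F)[CH2:2]1`. As drawn, from left to right, this step is a 1,3-dipolar cycloaddition of a nitrile oxide to an alkene.

The drawing tells a good deal. The first molecule carries a trifluoromethyl group on C5, and that carbon is joined through N9 to O8. The second molecule has a methylene end at C2 and, at C3, a bromine and the ester group. Two new bonds form: C5-C2 and O8-C3. C2-C3 drops to a single bond, and C5-N9 drops to a double bond. In the drawn product C3 still holds the bromine and the ester group, now as a ring carbon bonded to O8.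

Anyone planning this reaction asks how high the barrier is. And how far does that number differ from one level of theory to the next?

The saddle point and the minima on both sides were optimised at B3LYP-D3(BJ)/def2-SVP, and every other level here is a single point on those structures. The level is B3LYP-D3(BJ)/def2-SVP in the gas phase and the energies are given in electronic energy, unless something else is named; a barrier is counted from the separated molecules.

Start with the dispersion term: at B3LYP-D3(BJ)/def2-SVP, in electronic energy, the D3(BJ) dispersion term lowers the barrier, counted from the separated molecules, by 6.7 kcal/mol. Next, the basis set is exchanged and the functional kept: in electronic energy in the gas phase, the change from B3LYP-D3(BJ)/def2-SVP to B3LYP-D3(BJ)/6-31G(d)//B3LYP-D3(BJ)/def2-SVP moves the barrier, counted from the separated molecules, by 1.0 kcal/mol, which counts as about the same. Then the functional is exchanged and the basis set kept: in electronic energy in the gas phase, the change from B3LYP-D3(BJ)/def2-SVP to PBE0-D3(BJ)/def2-SVP//B3LYP-D3(BJ)/def2-SVP moves the barrier, counted from the separated molecules, by 0.4 kcal/mol, which counts as about the same. In the next case both are exchanged: in electronic energy in the gas phase, the change from B3LYP-D3(BJ)/def2-SVP to PBE0-D3(BJ)/def2-TZVP//B3LYP-D3(BJ)/def2-SVP raises the barrier, counted from the separated molecules, by 2.8 kcal/mol. Both are exchanged again in the final case: in electronic energy in the gas phase, the change from B3LYP-D3(BJ)/def2-SVP to ωB97M-V/def2-TZVP//B3LYP-D3(BJ)/def2-SVP raises the barrier, counted from the separated molecules, by 5.6 kcal/mol.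

Now the barrier heights, in that same order of levels. Keeping the structures of the saddle point and of the minima on both sides as B3LYP-D3(BJ)/def2-SVP gave them, the barrier in electronic energy above the separated molecules in the gas phase is 4.2 kcal/mol at B3LYP-D3(BJ)/def2-SVP, 10.9 kcal/mol at B3LYP/def2-SVP, 3.2 kcal/mol at B3LYP-D3(BJ)/6-31G(d), 4.5 kcal/mol at PBE0-D3(BJ)/def2-SVP, 7.0 kcal/mol at PBE0-D3(BJ)/def2-TZVP and 9.8 kcal/mol at ωB97M-V/def2-TZVP.

What does the whole reaction come to, from the two starting molecules to the ring product? The calculation puts it at a -47.7 kcal/mol reaction energy in electronic energy between the separate, relaxed molecules of the two sides at B3LYP-D3(BJ)/def2-SVP in the gas phase. The next case in the order brings a -41.4 kcal/mol reaction energy in electronic energy between the separate, relaxed molecules of the two sides at B3LYP/def2-SVP//B3LYP-D3(BJ)/def2-SVP in the gas phase. After that stands a -51.9 kcal/mol reaction energy in electronic energy between the separate, relaxed molecules of the two sides at B3LYP-D3(BJ)/6-31G(d)//B3LYP-D3(BJ)/def2-SVP in the gas phase. Then comes a -53.6 kcal/mol reaction energy in electronic energy between the separate, relaxed molecules of the two sides at PBE0-D3(BJ)/def2-SVP//B3LYP-D3(BJ)/def2-SVP in the gas phase. The case after it gives a -51.9 kcal/mol reaction energy in electronic energy between the separate, relaxed molecules of the two sides at PBE0-D3(BJ)/def2-TZVP//B3LYP-D3(BJ)/def2-SVP in the gas phase. The series closes with a -55.3 kcal/mol reaction energy in electronic energy between the separate, relaxed molecules of the two sides at ωB97M-V/def2-TZVP//B3LYP-D3(BJ)/def2-SVP in the gas phase.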